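`C[C:5](C)=[N+:2]=[N-:7].C[C:4](C)=[CH:1]C(=O)C(F)(F)F`

Two methyl groups sit on C5 in `C[C:5](C)=[N+:2]=[N-:7]`. C5 is double-bonded to N2, and N2 to the terminal nitrogen N7. In `C[C:4](C)=[CH:1]C(=O)C(F)(F)F` two methyl groups sit on C4, while C1 holds a hydrogen and the trifluoroacetyl group. C1 and C4 share the double bond. So I have two ends on each molecule, and I can pair them in two ways.

I take the trifluoroacetyl-bearing carbon at carbon path: C5-C1 forms and N7-C4 forms. Written out, that is `C[C:5](C)=[N+:2]=[N-:7].C[C:4](C)=[CH:1]C(=O)C(F)(F)F>>C[C:5]1(C)[N:2]=[N:7][C:4](C)(C)[CH:1]1C(=O)C(F)(F)F`. Here C1 stands between C5 and C4 in the new ring. Now the trifluoroacetyl-bearing carbon at nitrogen path: C5-C4 forms and N7-C1 forms, which gives `C[C:5]1(C)[N:2]=[N:7][C@@H:1](C(=O)C(F)(F)F)[C:4]1(C)C`. Here C1 is bonded to N7, and C5 and C4 are neighbours, each with its two methyl groups. Each product has a ring of five atoms. On both paths C5-N2 drops to a single bond and C1-C4 drops to a single bond.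

The forecaster reasoned that C5 would be the nucleophilic end of the dipole. It reasoned that the trifluoroacetyl group would pull density out of the double bond and leave C4 as the electrophilic position. The forecaster expected that the best orbital match would join C5 to C4 and N7 to C1. It thought that the methyl groups on C5 and C4 would push against that pairing. The forecaster judged that this push would be only partly felt with the forming bond still long. The forecaster expected that the trifluoroacetyl-bearing carbon at nitrogen path would have the lower barrier, and it guessed a definite gap in its favour.

Energies are given in electronic energy at ωB97M-V/def2-TZVP//B3LYP-D3(BJ)/def2-SVP in the gas phase and a barrier is counted from the separated molecules, unless something else is named. The blind forecast that the trifluoroacetyl-bearing carbon at nitrogen path would have the lower barrier does not hold: the barrier in electronic energy above the separated molecules at ωB97M-V/def2-TZVP//B3LYP-D3(BJ)/def2-SVP in the gas phase on the trifluoroacetyl-bearing carbon at carbon path, 6.9 kcal/mol, is lower than that on the trifluoroacetyl-bearing carbon at nitrogen path, 9.0 kcal/mol. On the size of the gap, the blind forecast of 2.5 kcal/mol for the gap by which the trifluoroacetyl-bearing carbon at nitrogen path would lie below the other, both barriers taken in electronic energy above the separated molecules at ωB97M-V/def2-TZVP//B3LYP-D3(BJ)/def2-SVP in the gas phase, came out 4.6 kcal/mol too large.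

I put the two barriers side by side. In the calculation, the barrier in electronic energy above the separated molecules at ωB97M-V/def2-TZVP//B3LYP-D3(BJ)/def2-SVP in the gas phase of the trifluoroacetyl-bearing carbon at nitrogen path lies 2.1 kcal/mol above that of the trifluoroacetyl-bearing carbon at carbon path. The trifluoroacetyl-bearing carbon at carbon path is favoured over the trifluoroacetyl-bearing carbon at nitrogen path, of the paths computed. One more pair of barriers belongs here. The barrier in electronic energy above the separated molecules at B3LYP-D3(BJ)/def2-SVP in the gas phase on the trifluoroacetyl-bearing carbon at carbon path, 3.0 kcal/mol, is lower than that on the trifluoroacetyl-bearing carbon at nitrogen path, 5.4 kcal/mol. Then I go to the ring products of the two paths. The reaction energy in electronic energy between the separate, relaxed molecules of the two sides at ωB97M-V/def2-TZVP//B3LYP-D3(BJ)/def2-SVP in the gas phase on the trifluoroacetyl-bearing carbon at carbon path, -38.9 kcal/mol, is lower than that on the trifluoroacetyl-bearing carbon at nitrogen path, -32.4 kcal/mol.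

Now I go back to the transition states, and I fix my terms. For what comes, bond orders are Wiberg bond orders in the IAO basis and charges are IAO charges, at B3LYP-D3(BJ)/def2-SVP. At both transition states the reacting atoms form a ring of five atoms, and the carbonyl group on C1 is s-cis. The transition state is early in both paths.

I take the new bonds path by path. C5-C1 has made 29% of its change in bond order at the transition state of the trifluoroacetyl-bearing carbon at carbon path, and N7-C4 has made 43% of its change in bond order. I turn to the other path. C5-C4 has made 43% of its change in bond order at the transition state of the trifluoroacetyl-bearing carbon at nitrogen path, and N7-C1 has made 21% of its change in bond order. At the transition state of the trifluoroacetyl-bearing carbon at nitrogen path, C5-C4 is further along than N7-C1.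

Now the charges on the two ends of the dipole. I begin with the nitrogen end. The charge on N7 at the transition state of the trifluoroacetyl-bearing carbon at carbon path, -0.10 e, is more negative than that at the transition state of the trifluoroacetyl-bearing carbon at nitrogen path, -0.05 e. I move to the carbon end. The charge on C5 at the transition state of the trifluoroacetyl-bearing carbon at carbon path, 0.08 e, is more positive than that at the transition state of the trifluoroacetyl-bearing carbon at nitrogen path, 0.04 e.

Does the charge on C5 at the transition state go along with the barrier?

In this pair the lower barrier in electronic energy above the separated molecules at ωB97M-V/def2-TZVP//B3LYP-D3(BJ)/def2-SVP in the gas phase goes with the more positive charge on C5 at the transition state.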